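`COC[C@H:4](C)[OH:6].C[CH:5]=[O:3]>>COC[C:4](C)=[O:6].C[CH2:5][OH:3]`

`COC(OC)[C@@H:4](C)[OH:6].C[CH:5]=[O:3]>>COC(OC)[C:4](C)=[O:6].C[CH2:5][OH:3]`

Taken from left to right as drawn, the one reaction is an uncatalysed transfer of two hydrogens from an alcohol to a carbonyl group and so is the other.

One group is swapped between the two structures, and it stands on C4: a methoxymethyl group in the methoxymethyl member, a dimethoxymethyl group in the dimethoxymethyl member. The carbon attached to C4 carries one methoxy group in the methoxymethyl member and two in the dimethoxymethyl member. On the left-hand side of each reaction I see a secondary alcohol, with C4 carrying H4 and the hydroxyl oxygen O6, which in turn carries H6. Beside it stands acetaldehyde, with its carbonyl group made up of C5 and O3. On the right-hand side stand a ketone, with its carbonyl group made up of C4 and O6, and ethanol, which holds C5 and O3. The changes in bonding are the same for the two members. The right-hand side has two bonds that the left-hand side lacks, H4-C5 and H6-O3. Two bonds are gone, H4-C4 and O6-H6. C4-O6 rises to a double bond, and C5-O3 drops to a single bond. On each side the swapped group stands directly on C4, an atom whose bonds change: on the alcohol carbon at the left, on the ketone carbon at the right. Its methoxy oxygens lie further off, two bonds from C4.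

What is compared throughout is the reaction energy at B3LYP-D3(BJ)/def2-SVP in the gas phase; structures are not part of the comparison: reactants and products are those of B3LYP-D3(BJ)/def2-SVP, and so are the harmonic frequencies; both reaction energies are defined alike: the difference between the separate, relaxed molecules of the two sides, with the left-hand side subtracted; two reaction energies within 1.0 kcal/mol of each other are too close to call; otherwise the more negative one is named as the lower; the conditions behind a free energy are an ideal gas at 1 atm for each molecule, and 298.15 K.

The methoxymethyl member's reaction energy in electronic energy amounts to 0.5 kcal/mol, the dimethoxymethyl member's to 1.1 kcal/mol: too close to call, the difference being 0.6 kcal/mol.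

In free energy, -0.5 kcal/mol is computed as the reaction energy of the methoxymethyl member, 0.8 kcal/mol as that of the dimethoxymethyl member, so that the methoxymethyl member lies 1.3 kcal/mol lower.

Run the dimethoxymethyl member's reaction forwards and the methoxymethyl member's backwards, on paper: the energy of that exchange is the dimethoxymethyl member's reaction energy less the methoxymethyl member's.

The step from electronic energy to free energy changes the reaction energy of the methoxymethyl member by -1.0 kcal/mol and that of the dimethoxymethyl member by -0.3 kcal/mol; the difference was +0.6 kcal/mol and becomes +1.3 kcal/mol: a change of 0.7 kcal/mol.

In this class, where 242 pairs of 215 reactions are counted, a pair's difference changes by a median of 0.4 kcal/mol, against 0.9 kcal/mol for a reaction energy alone, both as sizes; in eight pairs out of ten the change is 0.9 kcal/mol or less; ranking is possible in electronic energy for 153 pairs: in free energy the ranking comes out the same in 142, opposite in none, too close to call in 11; this pair was itself counted.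

For one more pair from the class, take the difference as it stands in electronic energy and use that value in free energy: eight pairs out of ten stay within 0.9 kcal/mol; the ranking is kept in 142 of 153 ranked pairs; the 0.4 kcal/mol of a difference compares with 0.9 kcal/mol for a reaction energy on its own: at least double; the counts compare one setting with the other and give no verdict on the harmonic treatment.

Carried over unchanged, this pair's difference would be off by 0.7 kcal/mol, within the 0.9 kcal/mol allowed; the call is too close in electronic energy; in free energy the lower reaction energy belongs to the methoxymethyl member.

How often such an estimate holds was counted on some computed cases of the class; for further cases it may hold less often.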